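`CS[C:7](=[S:3])[O:4][CH2:1][CH2:9]c1cccc(Cl)c1`

A: The ring of six atoms in which the bonds change runs H9, S3, C7, O4, C1 and C9, in the step `CS[C:7](=[S:3])[O:4][CH2:1][CH2:9]c1cccc(Cl)c1>>CS[C:7]([SH:3])=[O:4].Clc1cccc([CH:9]=[CH2:1])c1`.

B: Read the reactant for me. What is bonded to what?

A: S3 is double-bonded to C7, which also holds O4 and the methylthio group. O4 leads to C1, C1 is joined to C9, and C9 carries the chlorophenyl ring and H9.

B: And which bonds change?

A: H9-S3 forms. H9-C9 breaks and C1-O4 breaks. C9-C1 rises to a double bond, O4-C7 rises to a double bond, and C7-S3 drops to a single bond.

A: As drawn, from left to right, this step is a Chugaev elimination.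

B: How high is the saddle point? And is that one number or several?

A: Several. As a convention, energies are given in electronic energy at ωB97M-V/def2-TZVP//B3LYP-D3(BJ)/def2-SVP in the gas phase and a barrier is counted from the reactant at its lowest located minimum, unless something else is named. On that footing the calculation gives a 44.4 kcal/mol barrier at ωB97M-V/def2-TZVP//B3LYP-D3(BJ)/def2-SVP in the gas phase, in electronic energy, above the reactant at its lowest located minimum.

B: That is the bare electronic energy. What happens with zero-point energy?

A: That version of the climb is a 39.5 kcal/mol barrier at ωB97M-V/def2-TZVP//B3LYP-D3(BJ)/def2-SVP in the gas phase, in electronic energy with zero-point energy, above the reactant at its lowest located minimum. Enthalpy brings a 39.5 kcal/mol barrier at ωB97M-V/def2-TZVP//B3LYP-D3(BJ)/def2-SVP in the gas phase, in enthalpy, above the reactant at its lowest located minimum.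

B: What exactly is the free energy of activation?

A: It is the gap between the saddle point and the reactant that enters the rate constant of transition-state theory. The harmonic treatment yields a 39.4 kcal/mol barrier at ωB97M-V/def2-TZVP//B3LYP-D3(BJ)/def2-SVP in the gas phase, in free energy (harmonic, 1 atm), above the reactant at its lowest located minimum.

B: And the low modes, and the standard state?

A: The low-mode treatment yields a 39.4 kcal/mol barrier at ωB97M-V/def2-TZVP//B3LYP-D3(BJ)/def2-SVP in the gas phase, in free energy (low modes after Grimme, 1 atm), above the reactant at its lowest located minimum. The other standard state yields a 39.4 kcal/mol barrier at ωB97M-V/def2-TZVP//B3LYP-D3(BJ)/def2-SVP in the gas phase, in free energy (harmonic, 1 M), above the reactant at its lowest located minimum. With both changes the figure is a 39.4 kcal/mol barrier at ωB97M-V/def2-TZVP//B3LYP-D3(BJ)/def2-SVP in the gas phase, in free energy (low modes after Grimme, 1 M), above the reactant at its lowest located minimum.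

B: What does the level of the geometries itself say on this?

A: There, the barrier, counted from the reactant at its lowest located minimum, falls by 5.0 kcal/mol when free energy (harmonic, 1 atm) takes the place of electronic energy at B3LYP-D3(BJ)/def2-SVP in the gas phase.

B: Now hold the structures and change the functional. What comes out?

A: Keeping the structures of the saddle point and of the minima on both sides as B3LYP-D3(BJ)/def2-SVP gave them, the barrier in electronic energy above the reactant at its lowest located minimum in the gas phase is 38.6 kcal/mol at B3LYP-D3(BJ)/def2-SVP, 45.1 kcal/mol at M06-2X/6-311+G(d,p), 40.8 kcal/mol at PBE0-D3(BJ)/def2-SVP, 42.8 kcal/mol at ωB97X-D/6-311+G(d,p) and 44.4 kcal/mol at ωB97M-V/def2-TZVP.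

B: Each one against the geometry's own level?

A: Set against B3LYP-D3(BJ)/def2-SVP, PBE0-D3(BJ)/def2-SVP//B3LYP-D3(BJ)/def2-SVP raises the barrier, counted from the reactant at its lowest located minimum, by 2.2 kcal/mol; both barriers are in electronic energy in the gas phase. Next, set against B3LYP-D3(BJ)/def2-SVP, ωB97X-D/6-311+G(d,p)//B3LYP-D3(BJ)/def2-SVP raises the barrier, counted from the reactant at its lowest located minimum, by 4.2 kcal/mol; both barriers are in electronic energy in the gas phase. Then, set against B3LYP-D3(BJ)/def2-SVP, M06-2X/6-311+G(d,p)//B3LYP-D3(BJ)/def2-SVP raises the barrier, counted from the reactant at its lowest located minimum, by 6.5 kcal/mol; both barriers are in electronic energy in the gas phase.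

B: And a continuum solvent?

A: At B3LYP-D3(BJ)/def2-SVP, in electronic energy, a conductor-like polarizable continuum model of acetonitrile in place of the gas phase moves the barrier, counted from the reactant at its lowest located minimum, by 0.8 kcal/mol: the two values count as about the same. With the second model, at B3LYP-D3(BJ)/def2-SVP, in electronic energy, the SMD (solvation model based on density) continuum model of acetonitrile in place of the gas phase moves the barrier, counted from the reactant at its lowest located minimum, by 0.6 kcal/mol: the two values count as about the same.

B: The other solvent?

A: At B3LYP-D3(BJ)/def2-SVP, in electronic energy, a conductor-like polarizable continuum model of toluene in place of the gas phase moves the barrier, counted from the reactant at its lowest located minimum, by 0.4 kcal/mol: the two values count as about the same. With the second model, at B3LYP-D3(BJ)/def2-SVP, in electronic energy, the SMD (solvation model based on density) continuum model of toluene in place of the gas phase moves the barrier, counted from the reactant at its lowest located minimum, by 0.1 kcal/mol: the two values count as about the same.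

B: Where does the step lead?

A: The step has a reaction energy of 3.7 kcal/mol at B3LYP-D3(BJ)/def2-SVP in the gas phase, in electronic energy, between the minima at the two ends of the path. It also has a reaction energy of 5.2 kcal/mol at ωB97M-V/def2-TZVP//B3LYP-D3(BJ)/def2-SVP in the gas phase, in electronic energy, between the minima at the two ends of the path.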